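By how much do the four ways of joining a bromodiene to a methylated cyclopentenone differ in barrier? The case pairs the diene `Br/[CH:5]=[CH:6]/[CH:9]=[CH2:1]` with the enone `C[C:8]1=[CH:4]CCC1=O`. In the diene, bromine stands on C5 and the unsubstituted methylene end is C1; C6 and C9 lie between them. In the enone, a five-membered ring, C8 bears the methyl group and is joined to the carbonyl carbon, while C4 carries a hydrogen.

Two pairings of the termini are open. In the meta paths C1-C8 forms and C5-C4 forms, which puts the bromine-bearing carbon next to C4 in the product. In the ortho paths C1-C4 forms and C5-C8 forms, which puts the bromine-bearing carbon next to the quaternary carbon C8. In every case C9-C6 rises to a double bond while C1-C9, C5-C6 and C4-C8 drop to single bonds, and the reacting atoms form a ring of six atoms at the transition state. Each pairing comes in an exo and an endo version, and the two versions differ in the configuration at C5 relative to the ring fusion. The exo meta path gives `C[C@]12CC=C[C@H](Br)[C@H]1CCC2=O`, the exo ortho path `C[C@]12C(=O)CC[C@H]1CC=C[C@@H]2Br`, the endo ortho path `C[C@]12C(=O)CC[C@H]1CC=C[C@H]2Br` and the endo meta path `C[C@@]12CC=C[C@H](Br)[C@@H]1CCC2=O`. Three questions are open. How far have the new bonds come at each saddle point? How evenly do they come? How high does each saddle point lie?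

On the measure of progress, the bond orders are of Wiberg's kind, in the IAO basis, at B3LYP-D3(BJ)/def2-SVP. For the exo meta path, C1-C8 has made 31% of its change in bond order at the transition state of the exo meta path, and C5-C4 has made 40% of its change in bond order. Turning to the exo ortho path, C1-C4 has made 48% of its change in bond order at the transition state of the exo ortho path, and C5-C8 has made 25% of its change in bond order. For the endo ortho path, C1-C4 has made 49% of its change in bond order at the transition state of the endo ortho path, and C5-C8 has made 22% of its change in bond order. For the endo meta path, C1-C8 has made 30% of its change in bond order at the transition state of the endo meta path, and C5-C4 has made 42% of its change in bond order. As to position along the reaction coordinate, the transition state is early in all four paths.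

For the energies a convention is needed: what follows is electronic energy at ωB97M-V/def2-TZVP on geometries from B3LYP-D3(BJ)/def2-SVP in the gas phase wherever nothing else is named, with each barrier counted from the separated molecules. The exo meta path has a 21.8 kcal/mol barrier in electronic energy above the separated molecules at ωB97M-V/def2-TZVP//B3LYP-D3(BJ)/def2-SVP in the gas phase on the exo meta path. The exo ortho path shows a 22.3 kcal/mol barrier in electronic energy above the separated molecules at ωB97M-V/def2-TZVP//B3LYP-D3(BJ)/def2-SVP in the gas phase on the exo ortho path. The endo ortho path comes to a 21.1 kcal/mol barrier in electronic energy above the separated molecules at ωB97M-V/def2-TZVP//B3LYP-D3(BJ)/def2-SVP in the gas phase on the endo ortho path. The endo meta path has a 20.6 kcal/mol barrier in electronic energy above the separated molecules at ωB97M-V/def2-TZVP//B3LYP-D3(BJ)/def2-SVP in the gas phase on the endo meta path. Across the four, the calculation finds a range of 1.7 kcal/mol between the lowest and the highest value of the barrier in electronic energy above the separated molecules at ωB97M-V/def2-TZVP//B3LYP-D3(BJ)/def2-SVP in the gas phase in the series.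

What sets the saddle points apart? Within the ortho pairing, C1-C4 is further along than C5-C8 at the transition state of the exo ortho path, and at the transition state of the endo ortho path, C5-C8 is less advanced than C1-C4. The evenness of bond formation can be set side by side for all four, in rising order of the synchronicity at the transition state: the endo ortho path, 0.61; the exo ortho path, 0.68; the endo meta path, 0.82, and the exo meta path, 0.87, about the same. On the product side the computed values stand in rising order of the reaction energy in electronic energy between the separate, relaxed molecules of the two sides at ωB97M-V/def2-TZVP//B3LYP-D3(BJ)/def2-SVP in the gas phase: the exo meta path, -41.4 kcal/mol; the exo ortho path, -39.3 kcal/mol, and the endo ortho path, -39.2 kcal/mol, and the endo meta path, -38.8 kcal/mol, about the same.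

Pairwise comparison against the endo meta path completes the account. Keeping the meta pairing, going from the endo meta path to the exo meta path raises the barrier in electronic energy above the separated molecules at ωB97M-V/def2-TZVP//B3LYP-D3(BJ)/def2-SVP in the gas phase by 1.2 kcal/mol, from 20.6 kcal/mol to 21.8 kcal/mol. With both descriptors changed, going from the endo meta path to the exo ortho path raises the barrier in electronic energy above the separated molecules at ωB97M-V/def2-TZVP//B3LYP-D3(BJ)/def2-SVP in the gas phase by 1.7 kcal/mol, from 20.6 kcal/mol to 22.3 kcal/mol. Among the exo paths, the barrier in electronic energy above the separated molecules at ωB97M-V/def2-TZVP//B3LYP-D3(BJ)/def2-SVP in the gas phase on the exo ortho path, 22.3 kcal/mol, and that on the exo meta path, 21.8 kcal/mol, are about the same. For the two endo paths, the barrier in electronic energy above the separated molecules at ωB97M-V/def2-TZVP//B3LYP-D3(BJ)/def2-SVP in the gas phase of the endo ortho path and that of the endo meta path lie 0.5 kcal/mol apart, which counts as about the same. On the verdict, the endo meta path and the endo ortho path lie too close to name a winner.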